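In `c1ccc([C:7]#[N+:2][CH2-:6])cc1.COC(=O)[C:5]#[N:9]>>COC(=O)[C:5]1=[N:9][CH2:6][N:2]=[C:7]1c1ccccc1`, a phenyl group sits directly on the reacting carbon C7 and a methyl ester group directly on the reacting carbon C5. As drawn, from left to right, this step is a 1,3-dipolar cycloaddition of a nitrile ylide to a cyano group. The left-hand reactant, `[CH2-:6][N+:2]#[C:7]c1ccccc1`, is the nitrile ylide: it is neutral overall and carries a positive formal charge on N2 and a negative formal charge on C6, a methylene end with two hydrogen atoms. C7 forms the other end of this three-atom unit, with a triple bond to the central nitrogen. The right-hand reactant, `COC(=O)[C:5]#[N:9]`, has no formal charges; its cyano group consists of C5 and N9, joined by a triple bond, with N9 as the terminal atom. The product side holds one molecule, `COC(=O)[C:5]1=[N:9][CH2:6][N:2]=[C:7]1c1ccccc1`, built on a five-membered ring of three carbon atoms and two nitrogen atoms. Every atom of both reactants stands in this molecule, and nothing leaves as a by-product. Two bonds are new, both between the reactants: C7-C5 forms between the carbons that bear the phenyl and ester groups, and C6-N9 forms between the methylene end and the cyano nitrogen. C5-N9 drops to a double bond. The triple bond of the ylide is gone as well, drawn as a double bond in the ring. The formal charges on N2 and C6 are gone too, and C6 is now a ring methylene lying between two nitrogen atoms. Energies, geometries and harmonic frequencies alike come from B3LYP-D3(BJ)/def2-SVP, gas phase; each reaction energy is the difference between the separate, relaxed molecules of the two sides: what the product side has, less what the reactant side has; throughout this class two molecules become one. The correction of this step is +5.0 kcal/mol: its reaction energy is -65.3 kcal/mol in electronic energy and -60.3 kcal/mol with zero-point energy. The correction is a change in zero-point energy, the energy that every vibration keeps even at absolute zero: where two molecules join, part of their translation and rotation turns into new vibrations, which add to the product side's zero-point energy. Over all 30,156 computed steps in which two molecules become one, whatever their class, none larger than 28 non-hydrogen atoms, the correction has a median of +4.5 kcal/mol, and four in five lie between +3.4 kcal/mol and +5.6 kcal/mol; where no class is known, the rule by the count of molecules serves: add 4.5 kcal/mol to the electronic reaction energy and keep a margin of 1.1 kcal/mol. That count is mostly of cycloadditions, though, and a whole class of any kind can lie outside its margin. Within the class, over 54 counted steps, the correction has its median at +5.3 kcal/mol; +5.0 kcal/mol to +5.9 kcal/mol holds four of five; this step's own correction lies at the lower end of that range. Knowing the class sharpens the estimate: add 5.3 kcal/mol to the electronic reaction energy of a further step to reach the one with zero-point energy, margin 0.6 kcal/mol, and at least four in five of the counted corrections lie that near the median; both margins are on the correction between the two kinds of energy, neither on the level's own error. On this step the rule by the count of molecules gives -60.8 kcal/mol against -60.3 kcal/mol computed: 0.5 kcal/mol apart, inside the count's margin of 1.1 kcal/mol. By the class's median, -65.3 kcal/mol plus 5.3 kcal/mol, the estimate for this step is -60.0 kcal/mol: a gap of 0.3 kcal/mol to the computed -60.3 kcal/mol, inside the class's margin of 0.6 kcal/mol; here the class's rule comes nearer.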